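In `FC(F)(F)O[C@H:9]1[CH:3]=[CH:4][O:2]1>>FC(F)(F)O/[CH:9]=[CH:3]/[CH:4]=[O:2]` the bonds that have to be made and broken are four, and all of them lie among the labelled atoms O2, C3, C4 and C9. O2-C9 breaks. O2-C4 rises to a double bond, C3-C9 rises to a double bond, and C4-C3 drops to a single bond. As drawn, from left to right, this step is a four-electron ring opening of a 2H-oxete.

The reactant `FC(F)(F)O[C@H]1C=CO1` is a four-membered ring of one oxygen and three carbons, with one carbon-carbon double bond inside the ring. The product `O=C/C=C/OC(F)(F)F` is an open chain of three carbons, with an aldehyde at one end and an ether oxygen on the carbon at the other end.

Read around the ring, O2 is joined to C4 and to C9, C4 is joined to C3 by the double bond, and C3 is joined to C9 by a single bond. O2-C9 is the one link between atoms that the drawings remove, and they show no new link between atoms that were apart. The four ring atoms therefore remain connected in one sequence, C9, C3, C4, O2, and the ring becomes a chain. The other three changes are changes of bond order along that chain. The drawn product has double bonds at C3-C9 and O2-C4, with the single bond C4-C3 between them.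

The substitution at the reacting atoms is simple to state. C9 carries one hydrogen and the trifluoromethoxy group, attached through that group's own oxygen, and it is drawn as a stereocentre in the reactant. C3 and C4 carry one hydrogen each, and O2 carries nothing beyond its two ring bonds. The one group other than hydrogen therefore stands on C9, at the breaking bond, and C3 is its neighbour through C9. In the product the trifluoromethoxy group is still on C9, which is no longer a stereocentre, and the C3-C9 double bond is drawn trans, with that group opposite the aldehyde carbon C4. O2 is the carbonyl oxygen on C4.

How far O2-C9 has come at the saddle point is something the drawings leave open.

At B3LYP-D3(BJ)/def2-SVP in the gas phase: electronic energies, counted from the minimum at the reactant end of the path; a bond's progress is the share made of its change in Wiberg bond order between the path's two ends. 16.5 kcal/mol is the barrier, -27.4 kcal/mol the reaction energy. At the saddle point O2-C9 measures 1.96 Å (bond order 0.48). The 209 steps of its class, computed alike, have a median of 48% for how far the breaking bond has come at the saddle point, and eight of ten lie between 45% and 57%; here it is 50%: this step lies inside that span. These steps split at their median reaction energy, -27.6 kcal/mol: the more downhill half has its saddle points at a median of 48%, the other half at 50%: 2 points apart, the more downhill half the less far along, but step by step the tie is weak (a correlation of +0.23 between reaction energy and progress; under +0.50): in this class the two halves do not part clearly; this step is of the less downhill half. Three classes, computed alike and ordered by their median reaction energies, each with that median and, behind it, the median of how far the bonds have come at its saddle points: 273 steps of the kind a 1,3-dipolar cycloaddition of a nitrile imine to an alkene: -56.0 kcal/mol, 23%; this step's own class, 209 steps: -27.6 kcal/mol, 48%; 152 steps of the kind a [1,5]-sigmatropic shift of a silyl group around a cyclopentadiene ring: +1.4 kcal/mol, 51%. On a next step of this step's class allow for 9 points to either side of the class's median: eight of ten or more of its steps lie within that.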